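What could the forecaster see? It saw the drawn structures, the list of bonds that change, the level, the medium and the question asked, but it saw no number from the calculation.

The step as drawn is `CCC/[C:4](C)=[S+:6]/[O-:8].FC(F)(F)[C:1]#[CH:3]>>CCC[C@@:4]1(C)[S:6][O:8][CH:3]=[C:1]1C(F)(F)F`. The step drawn here, read from left to right, is a 1,3-dipolar cycloaddition of a sulfine (a thiocarbonyl oxide) to an alkyne. Partner A is `CCC/[C:4](C)=[S+:6]/[O-:8]`, which bears C4, S6 and O8, and partner B is `[CH:3]#[C:1]C(F)(F)F`, which bears C1 and C3.

Which atoms are involved? C4 carries a methyl and a propyl group and is doubly bonded to S6, which carries O8. The trifluoromethyl group stands on C1, and C3 carries a hydrogen. C4-C1 forms and O8-C3 forms, and these two new bonds close a five-membered ring of C4, S6, O8, C3 and C1. In that ring C1-C3 drops to a double bond and C4-S6 drops to a single bond.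

What did the forecaster make of this? The forecaster reasoned that the barrier would come from distorting the two partners. It expected the tetrasubstituted carbon being built at C4 and the loss of alkyne linearity to push the barrier up, and it expected the activated alkyne to hold the barrier down. The forecaster reasoned that C4 with its two alkyl groups would be slow to reach the substituted carbon C1. It expected the small oxygen to meet the terminal carbon C3 more readily, and it judged that O8-C3 would be the shorter of the two contacts at the transition state. The forecaster concluded that the forming bonds would still be long and the alkyne only partly bent. The transition state should then be central on the path.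

How high is the barrier? Unless something else is named, an energy here is an electronic energy with zero-point energy at ωB97M-V/def2-TZVP on geometries from B3LYP-D3(BJ)/def2-SVP in the gas phase, and a barrier is counted from the complex of the two partners. Counted from the separated molecules, the calculation yields a barrier of 9.0 kcal/mol in electronic energy above the separated molecules at B3LYP-D3(BJ)/def2-SVP in the gas phase. Counted from the complex, the climb comes out as a barrier of 25.8 kcal/mol in electronic energy with zero-point energy above the complex of the two partners at ωB97M-V/def2-TZVP//B3LYP-D3(BJ)/def2-SVP in the gas phase. The blind forecast of 15.0 kcal/mol for the barrier in electronic energy with zero-point energy above the complex of the two partners at ωB97M-V/def2-TZVP//B3LYP-D3(BJ)/def2-SVP in the gas phase was 10.8 kcal/mol too low. Ring closure comes with a -45.4 kcal/mol reaction energy in electronic energy with zero-point energy between the minima at the two ends of the path at ωB97M-V/def2-TZVP//B3LYP-D3(BJ)/def2-SVP in the gas phase.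

What does the climb spend on each partner? The electronic distortion energy of partner A at B3LYP-D3(BJ)/def2-SVP in the gas phase, 14.3 kcal/mol, is larger than that of partner B, 12.2 kcal/mol. Set against these stands an electronic interaction energy of -17.6 kcal/mol between the two distorted partners at the transition state at B3LYP-D3(BJ)/def2-SVP in the gas phase.

Which way does charge pass between the partners? The gap from the HOMO of partner B to the LUMO of partner A at B3LYP-D3(BJ)/def2-SVP, 7.2 eV, is larger than the gap from the HOMO of partner A to the LUMO of partner B at B3LYP-D3(BJ)/def2-SVP, 6.0 eV. The charges are IAO charges and the bond orders are of Wiberg's kind, in the IAO basis, at B3LYP-D3(BJ)/def2-SVP. Partner A has given up 0.10 e of charge at the transition state, and partner B has taken up 0.10 e of charge at the transition state.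

How long are the two forming bonds at the top of the climb? Take the carbon-carbon bond. The calculation sets C4-C1 measuring 1.53 Å at the product end of the path beside C4-C1 measuring 2.40 Å at the transition state. The forecast of 2.30 Å for C4-C1 was 0.10 Å too short, which counts as a hit.

The oxygen-carbon bond is the next question. The optimised structures give O8-C3 measuring 1.34 Å at the product end of the path and O8-C3 measuring 1.98 Å at the transition state. The forecast of 2.05 Å for O8-C3 was 0.07 Å too long, which counts as a hit.

How far along the path does the top of the climb stand? The bonds of the old frame show a bond order of 1.35 for C4-S6, a bond order of 2.44 for C1-C3 and a bond order of 1.12 for S6-O8. The new bonds show a bond order of 0.26 for C4-C1 and a bond order of 0.38 for O8-C3. C4-C1 has made 27% of its change in bond order, and O8-C3 has made 33% of its change in bond order. On average the two forming bonds stand at 30% of their change in bond order. The blind forecast that the transition state would be central does not hold: this is an early transition state.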